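Faced with `CO[C:8](=O)[CH-:7]S(C)(=O)=O.C/[CH:9]=[CH:6]/[N+:2](=O)[O-]>>CO[C:8](=O)[C@H:7](S(C)(=O)=O)[C@@H:9](C)[CH:6]=[N+:2]([O-])[O-]`, the forecaster reasoned that a doubly stabilised anion was meeting a strongly activated acceptor.

What exactly is drawn? The step drawn here, read from left to right, is a conjugate addition to a nitroalkene. Partner A is `CO[C:8](=O)[CH-:7]S(C)(=O)=O`, which bears C7 and C8, and partner B is `C/[CH:9]=[CH:6]/[N+:2](=O)[O-]`, which bears N2, C6 and C9. C7 carries the ester carbon C8 and the sulfonyl group. C9 carries the methyl group and is joined to C6, which bears the nitro nitrogen N2. The bond C7-C9 forms. On the product side C9-C6 drops to a single bond and C6-N2 rises to a double bond, and the nitrogen ends up with two negatively charged oxygens.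

How hard should that new bond be to make? The forecaster reasoned that the ester and sulfonyl groups would spread the charge of the anion and temper its reactivity. The nitro group was expected to make C9 electrophilic. The forecaster argued that the methyl group on C9 would work against this by donating electrons. It reasoned that C7 would lose some of its delocalisation as it pyramidalised, which should keep the barrier from vanishing. The forecaster inferred a barrier from these effects.

Where on the path should the saddle point lie? The forecaster reasoned that the transition state should be early because the acceptor was very reactive and charge would simply pass from one delocalised system to another. It inferred that C7-C9 would then still be a long contact.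

What kind of path comes out? The path runs in one stage, and the saddle point carries a single imaginary frequency of 238i cm-1.

How high is the climb? Barriers are counted from the complex of the two partners; unless something else is named they are given in electronic energy, in a conductor-like polarizable continuum model of dimethyl sulfoxide, at ωB97M-V/def2-TZVP//B3LYP-D3(BJ)/ma-def2-SVP (with p functions on hydrogen); the geometries were optimised in that medium too. In the calculation, keeping the structures of the saddle point and of the minima on both sides as B3LYP-D3(BJ)/ma-def2-SVP (with p functions on hydrogen) gave them, the barrier in electronic energy above the complex of the two partners in a conductor-like polarizable continuum model of dimethyl sulfoxide is 2.8 kcal/mol at B3LYP-D3(BJ)/ma-def2-SVP (with p functions on hydrogen), 4.3 kcal/mol at B3LYP-D3(BJ)/def2-TZVP, 7.2 kcal/mol at M06-2X/def2-TZVP, 4.2 kcal/mol at PBE0-D3(BJ)/def2-TZVP and 7.9 kcal/mol at ωB97M-V/def2-TZVP. The blind forecast of 8.0 kcal/mol for the barrier in electronic energy above the complex of the two partners at ωB97M-V/def2-TZVP//B3LYP-D3(BJ)/ma-def2-SVP (with p functions on hydrogen) in a conductor-like polarizable continuum model of dimethyl sulfoxide came out 0.1 kcal/mol too high, which counts as a hit.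

What does the whole step deliver? The path as a whole comes to a reaction energy of -15.7 kcal/mol in electronic energy between the minima at the two ends of the path at ωB97M-V/def2-TZVP//B3LYP-D3(BJ)/ma-def2-SVP (with p functions on hydrogen) in a conductor-like polarizable continuum model of dimethyl sulfoxide.

What is the climb made of? Each partner has to change shape to reach the saddle point, and the electronic distortion energy of partner B at B3LYP-D3(BJ)/ma-def2-SVP (with p functions on hydrogen) in a conductor-like polarizable continuum model of dimethyl sulfoxide, 7.4 kcal/mol, is larger than that of partner A, 3.3 kcal/mol. Set against that cost stands an electronic interaction energy of -13.9 kcal/mol between the two distorted partners at the transition state at B3LYP-D3(BJ)/ma-def2-SVP (with p functions on hydrogen) in a conductor-like polarizable continuum model of dimethyl sulfoxide.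

How long is the forming bond at the top? Where the path ends, the optimised structure has a C7-C9 distance of 1.55 Å at the product end of the path. The saddle point has a C7-C9 distance of 2.34 Å at the transition state. The forecast of 2.30 Å for C7-C9 came out 0.04 Å too short, which counts as a hit.

How far have the bonds come at that point? By bond order is meant the Wiberg bond order in the IAO basis, by charge the IAO charge, at B3LYP-D3(BJ)/ma-def2-SVP (with p functions on hydrogen). C7-C9 has made 30% of its change in bond order at the transition state, with a C7-C9 bond order of 0.31. The neighbouring bonds in the saddle point stand at a C6-N2 bond order of 1.17, a C9-C6 bond order of 1.47 and a C8-C7 bond order of 1.18.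

And the charge? Between the two partners, partner A has given up 0.36 e of charge at the transition state, and partner B has taken up 0.36 e of charge at the transition state. The attacking carbon goes from -0.69 e on C7 at the reactant end of the path to -0.58 e on C7 at the transition state. Its target goes from -0.03 e on C9 at the reactant end of the path to -0.02 e on C9 at the transition state.

Where, then, does the saddle point lie? The blind forecast that the transition state would be early holds: this is an early transition state.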